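At the reacting atoms of `c1ccc(CC[C:7]#[CH:4])cc1.C1CO[BH:1]O1>>c1ccc(CC[C:7](=[CH2:4])[B:1]2OCCO2)cc1`, C7 carries a two-carbon chain that ends in a benzene ring, C4 carries one hydrogen, and B1 carries two ring oxygens and the hydrogen H1. As drawn, from left to right, this step is a hydroboration of an alkyne by a free monomeric borane, boron and hydrogen adding to one side over four centres. The left side holds two molecules. In the alkyne `[CH:4]#[C:7]CCc1ccccc1` a triple bond joins C7 and C4, and C4 is the end of the carbon chain. The borane `[BH:1]1OCCO1` is a five-membered ring of two oxygens, two methylene carbons and one boron atom, with one hydrogen on that boron. The right side holds one molecule, `[CH2:4]=[C:7](CCc1ccccc1)[B:1]1OCCO1`, an alkene that carries the boron ring on its inner carbon. Two bonds are new in it. C7-B1 joins the boron to the carbon that bears the chain, and C4-H1 joins the borane's hydrogen to the carbon that already bears a hydrogen. One bond is gone, B1-H1: H1 passes from B1 to C4. C7-C4, drawn as a triple bond on the left, is drawn as a double bond on the right. In the product C4 bears two hydrogens, the former H1 and the one it had in the alkyne, and stands as a methylene end. C7 bears no hydrogen on either side: it carries the chain, B1 and its double bond to C4. B1 in the product bears no hydrogen; its three partners are C7 and the two ring oxygens. The energies are electronic, in the gas phase; a reaction energy is the difference between the separate, relaxed molecules of the two sides; the two levels differ in how the energy is computed, not in the structures: the geometries are those of B3LYP-D3(BJ)/def2-SVP. The reaction energy of this step is -47.8 kcal/mol at M06-2X/def2-TZVP, -50.2 kcal/mol at ωB97M-V/def2-TZVP, a shift of -2.4 kcal/mol. Over 155 counted steps of this class, the shift has a median of -1.9 kcal/mol, eight of ten from -2.3 kcal/mol to -1.5 kcal/mol; this step, one of those counted, lies under that span. For a further step in this class, its reaction energy at M06-2X/def2-TZVP less 1.9 kcal/mol stands for the one at ωB97M-V/def2-TZVP, give or take 0.4 kcal/mol, that span's farthest reach from its median; the margin tells how well the one level can stand in for the other in this class, not how accurate either is. For this step the rule yields -47.8 kcal/mol less 1.9 kcal/mol, that is -49.7 kcal/mol, against -50.2 kcal/mol at ωB97M-V/def2-TZVP; the two values lie 0.5 kcal/mol apart, outside the margin; if the 1.9 kcal/mol is left out, the gap comes to 2.4 kcal/mol.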